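Read off the structures as drawn, the reaction `CC[C:4](=[O:3])/[CH:8]=[C:5](/C)[O:1][C:9](=O)C1CCC1>>CC/[C:4]([O:3][C:9](=O)C1CCC1)=[CH:8]/[C:5](C)=[O:1]` has an ethyl group on C4, a single hydrogen on C8, a methyl group on C5 and a cyclobutane ring on the acyl carbon C9. As drawn, from left to right, this step is a 1,5-shift of an acyl group between the two oxygens of an enol ester of a 1,3-dicarbonyl compound. In the reactant, C4 is a ketone carbon: besides the ethyl group it bears a double bond to O3 and a single bond to C8. C8 is joined by a double bond to C5, which carries the methyl group and the oxygen O1. O1 links C5 to C9, the carbonyl carbon of the ester group, and C9 bears its own carbonyl oxygen and the four-membered carbon ring. The molecule thus holds one ketone group and one ester group, and the chain O3, C4, C8, C5, O1 connects the two reacting oxygens through three carbons. The acyl group moves along this chain from one end to the other: the O1-C9 bond breaks and the O3-C9 bond forms. In the same step, the bonds of the chain change their orders in turn along its length: C4-C8 rises to a double bond, C8-C5 drops to a single bond, C5-O1 rises to a double bond and O3-C4 drops to a single bond. The ethyl group, the methyl group and the cyclobutane ring stay attached where they were. In the product, O3 now bears the acyl group and forms the ester link on the ethyl-bearing alkene carbon C4, while C5 has become a ketone carbon that carries the methyl group and the carbonyl oxygen O1. The geometries come from B3LYP-D3(BJ)/def2-SVP; the barriers, electronic energies in the gas phase, count from the reactant at its lowest located minimum. Between B3LYP-D3(BJ)/def2-SVP and ωB97M-V/def2-TZVP this step's barrier moves by +1.1 kcal/mol: from 13.0 kcal/mol to 14.1 kcal/mol. Eight of ten of the 160 steps of its class computed alike show a move between +1.0 kcal/mol and +2.9 kcal/mol, with a median of +1.8 kcal/mol: this step lies inside that span. What to allow for on a next step of this class computed alike: 1.1 kcal/mol around the barrier at B3LYP-D3(BJ)/def2-SVP with the class's median added, as in eight of ten or more of these steps. For this step the sum is 14.8 kcal/mol and the barrier at ωB97M-V/def2-TZVP 14.1 kcal/mol: 0.7 kcal/mol apart, within the allowance.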